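When someone quotes the barrier of a reaction, which number do they actually mean?

Let us take one step and look at it closely. In `C/[N:2]=[N+:6](\C)[N-:5]C(=O)C(F)(F)F.CO/[CH:7]=[CH:8]/C>>CO[C@H:7]1[N:2](C)[N:6](C)[N:5](C(=O)C(F)(F)F)[C@@H:8]1C`, the bonds to be made are N2-C7 and N5-C8, while N2-N6 drops to a single bond and C7-C8 drops to a single bond. As drawn, from left to right, this step is a 1,3-dipolar cycloaddition of an azimine to an alkene. Now read the two partners atom by atom. In `C/[N:2]=[N+:6](\C)[N-:5]C(=O)C(F)(F)F` the chain of three nitrogens runs N2, N6, N5; one methyl group stands on N2, another stands on N6, and the trifluoroacetyl group stands on N5. In `C/[CH:8]=[CH:7]/OC` the double bond joins C7, which carries the methoxy group, to C8, which carries a methyl group. The product `CO[C@@H]1[C@@H](C)N(C(=O)C(F)(F)F)N(C)N1C` holds a ring of five atoms, three nitrogens and two carbons. The transition state of this step has the exo shape.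

Between these structures stands one saddle point. How high is it above the two starting molecules? And what becomes of that height when we change the kind of energy we count, the treatment of the low modes, or the standard state?

We need a starting convention: unless something else is named, an energy here is an electronic energy at ωB97M-V/def2-TZVP on geometries from B3LYP-D3(BJ)/def2-SVP in the gas phase, and a barrier is counted from the separated molecules. On that footing the calculation finds a barrier of 15.5 kcal/mol in electronic energy above the separated molecules at ωB97M-V/def2-TZVP//B3LYP-D3(BJ)/def2-SVP in the gas phase.

Now bring in the zero-point energy. The step then carries a barrier of 17.0 kcal/mol in electronic energy with zero-point energy above the separated molecules at ωB97M-V/def2-TZVP//B3LYP-D3(BJ)/def2-SVP in the gas phase. Going from electronic energy to electronic energy with zero-point energy at B3LYP-D3(BJ)/def2-SVP in the gas phase raises the barrier, counted from the separated molecules, by 1.5 kcal/mol.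

Enthalpy is the next kind of energy. The enthalpy of activation is the enthalpy difference between the saddle point and the separated molecules, which counts the thermal energy and the pressure-volume term beside the electronic and zero-point energy. For this step the calculation has a barrier of 16.3 kcal/mol in enthalpy above the separated molecules at ωB97M-V/def2-TZVP//B3LYP-D3(BJ)/def2-SVP in the gas phase. Going from electronic energy to enthalpy at B3LYP-D3(BJ)/def2-SVP in the gas phase moves the barrier, counted from the separated molecules, by 0.8 kcal/mol, which counts as about the same.

Free energy comes after that. Here the step stands at a barrier of 31.5 kcal/mol in free energy (harmonic, 1 atm) above the separated molecules at ωB97M-V/def2-TZVP//B3LYP-D3(BJ)/def2-SVP in the gas phase. Going from electronic energy to free energy (harmonic, 1 atm) at B3LYP-D3(BJ)/def2-SVP in the gas phase raises the barrier, counted from the separated molecules, by 16.0 kcal/mol.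

The low modes are the next choice we have to make. Treated after Grimme, they give a barrier of 31.5 kcal/mol in free energy (low modes after Grimme, 1 atm) above the separated molecules at ωB97M-V/def2-TZVP//B3LYP-D3(BJ)/def2-SVP in the gas phase.

The standard state is the last choice. With the harmonic treatment, the step comes to a barrier of 29.6 kcal/mol in free energy (harmonic, 1 M) above the separated molecules at ωB97M-V/def2-TZVP//B3LYP-D3(BJ)/def2-SVP in the gas phase. With the low modes after Grimme, the calculation arrives at a barrier of 29.6 kcal/mol in free energy (low modes after Grimme, 1 M) above the separated molecules at ωB97M-V/def2-TZVP//B3LYP-D3(BJ)/def2-SVP in the gas phase.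

And where does the step lead?

The path shows a -28.1 kcal/mol reaction energy in electronic energy between the minima at the two ends of the path at B3LYP-D3(BJ)/def2-SVP in the gas phase.

The step shows a -32.5 kcal/mol reaction energy in electronic energy between the minima at the two ends of the path at ωB97M-V/def2-TZVP//B3LYP-D3(BJ)/def2-SVP in the gas phase. Endo and exo go by the alkene's methyl group here, and not by its ether group.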